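`N#Cc1cccc([C:9]2=[CH:2][CH2:8][S:1](=O)(=O)[CH2:5][CH:6]=[CH:7]2)c1`

S1 carries two oxygens, each drawn doubly bonded, and its two ring neighbours are the methylene carbons C8 and C5, each with two hydrogens. Beyond C8 stands C2, a ring carbon with one hydrogen, double-bonded to C9. Beyond C5 stands C6, also with one hydrogen, double-bonded to C7, which has one hydrogen as well. C9 is joined to C7 by a single bond, which closes a seven-membered ring of S1 and six carbons. C9 also bears the one substituent on the ring, a phenyl group with a cyano group meta to the point of attachment. The step as drawn: `N#Cc1cccc([C:9]2=[CH:2][CH2:8][S:1](=O)(=O)[CH2:5][CH:6]=[CH:7]2)c1>>N#Cc1cccc(/[C:9]([CH:2]=[CH2:8])=[CH:7]/[CH:6]=[CH2:5])c1.O=[S:1]=O`. The step drawn here, read from left to right, is a cheletropic loss of sulfur dioxide from a 2,7-dihydrothiepine 1,1-dioxide to a hexa-1,3,5-triene whose middle double bond is cis along the chain. Two bonds break, C8-S1 and C5-S1, and S1 leaves with its two oxygens as `O=S=O`. On the carbon side, C8-C2, C9-C7 and C6-C5 each rise to a double bond, while C2-C9 and C7-C6 each drop to a single bond. The open chain `[CH2:5]=[CH:6]/[CH:7]=[C:9](\[CH:2]=[CH2:8])c1cccc(C#N)c1` is what remains. C8 and C5 are now its two methylene ends, each bearing two hydrogens and no sulfur, and C9 bears the cyanophenyl group and a vinyl group made of C2 and C8. Electronic energies in the gas phase, barriers from the reactant at its lowest located minimum; both levels on geometries from B3LYP-D3(BJ)/def2-SVP. This step's barrier reads 34.4 kcal/mol at M06-2X/def2-TZVP and 37.3 kcal/mol at ωB97M-V/def2-TZVP, a move by +2.9 kcal/mol. In its class, 109 steps computed alike, the same change comes to +2.7 kcal/mol in the median and to between +2.5 kcal/mol and +3.0 kcal/mol in eight of ten: this step lies inside that span. For a next step of this class computed alike: add the class's median to the barrier at M06-2X/def2-TZVP and allow for 0.3 kcal/mol: in eight of ten or more of these steps the sum lay that near the barrier at ωB97M-V/def2-TZVP. Left as it stands, this step's 34.4 kcal/mol at M06-2X/def2-TZVP lies 2.9 kcal/mol from its barrier at ωB97M-V/def2-TZVP; the class's median added gives a sum of 37.1 kcal/mol, 0.2 kcal/mol away: within the allowance. This step is itself among the 109 steps counted.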